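`C[C:1](=[CH2:5])/[CH:6]=[CH:9]\[CH:2]=[CH:7]/[CH2:4]c1ccccc1`

H4-C4 has to break and H4-C5 has to form in `C[C:1](=[CH2:5])/[CH:6]=[CH:9]\[CH:2]=[CH:7]/[CH2:4]c1ccccc1>>C/[C:1]([CH3:5])=[CH:6]/[CH:9]=[CH:2]\[CH:7]=[CH:4]\c1ccccc1`. The step drawn here, read from left to right, is a [1,7]-sigmatropic hydrogen shift. What is the reactant? It is an open chain of carbons with three double bonds, C1-C5, C6-C9 and C2-C7, joined by the single bonds C1-C6 and C2-C9, and the single bond C4-C7 ends the chain at C4. Where does the hydrogen start? It starts on C4, a methylene carbon that bears the phenyl ring, H4 and a second hydrogen, which stays in place. Where does it end up? It ends up on C5, the methylene end at the other end of the chain, which carries two hydrogens of its own. Between these two carbons stand C7, C2, C9, C6 and C1, in that order along the chain. C1 also bears a methyl group, and C7, C2, C9 and C6 each bear one hydrogen. What happens to the six bonds that link C4 to C5? Each of them changes its order. C4-C7 rises to a double bond, C7-C2 drops to a single bond, C2-C9 rises to a double bond, C9-C6 drops to a single bond, C6-C1 rises to a double bond, and C1-C5 drops to a single bond. No carbon-carbon bond forms or breaks, and the phenyl ring stays as drawn. What is new in the product? C5 is now a methyl group, the second on C1, and C4 bears the phenyl ring, one hydrogen and a double bond to C7. Counted from the reactant at its lowest located minimum: electronic energies, gas phase, geometries from B3LYP-D3(BJ)/def2-SVP throughout. Between B3LYP-D3(BJ)/def2-SVP and B3LYP-D3(BJ)/def2-TZVP this step's barrier moves by +2.1 kcal/mol: from 16.3 kcal/mol to 18.4 kcal/mol. The 210 steps of its class computed alike show +2.2 kcal/mol in the median for that change, eight of ten between +1.7 kcal/mol and +2.8 kcal/mol: this step lies inside that span. The barrier at B3LYP-D3(BJ)/def2-SVP with the class's median added came within 0.6 kcal/mol of the barrier at B3LYP-D3(BJ)/def2-TZVP in eight of ten or more of these steps: allow for as much on a next step of the class. For this step too the sum came within the allowance: 18.5 kcal/mol, 0.1 kcal/mol from its barrier at B3LYP-D3(BJ)/def2-TZVP; with nothing added the two barriers lie 2.1 kcal/mol apart; this step is itself among the 210 steps counted.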